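`[CoH:1]<-1(<-[C-:6]#[O+])(<-[P:5](C)(C)c2ccccc2)(<-[CH2:2]=[CH:3]1C[C@H]1C[C@H](CO[C@@H]1c1ccccc1)[C@@H](O)c1ccccc1)<-[C-]#[O+]`

The organic partner is a tetrahydropyran ring that carries a phenyl group, a hydroxybenzyl group and an allyl chain, and the terminal alkene of that chain, C2-C3, is held side-on by Co1, which also bears the hydride H1. The alkene hydride complex and its alkyl product are these: `[CoH:1]<-1(<-[C-:6]#[O+])(<-[P:5](C)(C)c2ccccc2)(<-[CH2:2]=[CH:3]1C[C@H]1C[C@H](CO[C@@H]1c1ccccc1)[C@@H](O)c1ccccc1)<-[C-]#[O+]>>[Co:1](<-[C-]#[O+])(<-[C-:6]#[O+])(<-[P:5](C)(C)c1ccccc1)[CH2:2][CH2:3]C[C@@H]1[C@H](OC[C@H]([C@@H](O)c2ccccc2)C1)c1ccccc1`

What happens here is a hydride shift from cobalt to the inner carbon of a bound alkene. At the start Co1 holds dimethylphenylphosphine and two carbon monoxide ligands. On Co1, P5 starts opposite H1, and at the end it still stands opposite H1. At the start the alkene is already lined up with the bond from Co1 to H1. The product drawn is a primary alkyl, bonded to Co1 through C2. At the end H1 and C3 are held by Co1 in an agostic contact that is not drawn. A neural network potential named OrbMol v2 supplied the energies and coordinates; OrbMol v2 aims to copy ωB97M-V/def2-TZVPD, and a small network trained at this level on similar steps corrected energies and geometries alike. All three points were computed as singlets.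

The forecaster saw the structures, the type of step, the method and a remark on the start, but no number. The forecaster reasoned that the phosphine opposite H1, a good donor, left the cobalt-hydrogen bond fairly weak and electron-rich. It judged that the alignment of the alkene left little rotation to do before H1 moved onto C3, and that migration on a late metal with carbon monoxide acceptors therefore came easily. It allowed a minor steric and electronic cost for delivering hydrogen to the alkene carbon that carries the alkyl chain, and it expected the remote ether, alcohol and aryl groups to add only conformational effects. It reasoned that the alkyl product, short of electrons, recovered much of the lost bonding by keeping the new C3-H1 bond in contact with cobalt. It weighed a strong cobalt-carbon bond to C2 and the new carbon-hydrogen bond against the lost metal-hydride bond and alkene pi bond, and it expected a mildly downhill step. Finally, it pictured the saddle point as resembling the agostic product, with H1 still held by cobalt, Co1-H1 stretched only a little and C3-H1 still long.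

C3-H1 forms, and Co1-H1 and Co1-C3 pass into an agostic contact. How far has H1 travelled at the saddle point? At the transition state C3-H1 is 1.63 Å, in the product form 1.21 Å, and the guess for C3-H1 at the transition state, 1.68 Å, proved 0.05 Å too long. Co1-H1 is 1.47 Å in the reactant form, 1.50 Å in the transition state and 1.66 Å in the product form; for Co1-H1 in the transition state the guess stood at 1.53 Å, 0.03 Å too long. At the transition state the angle Co1-H1-C3 comes to 86°. Co1-C3 is 2.21 Å in the reactant form, 2.14 Å at the saddle point and 2.17 Å in the product form. What becomes of the alkene and its hold on the metal? In the reactant form C3-C2 is 1.37 Å, at the saddle point 1.40 Å, in the product form 1.48 Å, and at the transition state Co1-C2 is 2.07 Å, in the product form 1.97 Å. Co1-P5 is 2.19 Å in the reactant form, 2.15 Å in the transition structure and 2.12 Å in the product form, and Co1-C6 is 1.76 Å in the reactant form, 1.78 Å at the saddle and 1.81 Å in the product form.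

What does the step cost? The scale is gas-phase electronic energy, from the starting minimum. The reactant form faces a climb of 2.8 kcal/mol to the saddle point. The path was traced from a single initial conformer. On the barrier the forecaster offered 7.0 kcal/mol, which is 4.2 kcal/mol too high. The second minimum sits 1.4 kcal/mol below the first, and the guess for end minus start, -4.0 kcal/mol, turned out 2.6 kcal/mol too low. The product form stands behind a return barrier of 4.2 kcal/mol. In one direction, forward or back, the barrier lies near the error of the method, and zero-point energy is not part of the electronic energies, and a hydrogen moves in this step. Forms with the ligands rearranged were not computed, and no other reactive group of the molecule was tested. Only this step of the cycle was computed. Which carbon ends on cobalt was set by the drawing and not found by the calculation.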